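Notes on one pair. The 3,5-difluorophenyl member: `Fc1cc(F)cc([C:7]2=[CH:5][C@@H:3]3O[C@H:1]2[CH:9]=[CH:4]3)c1>>Fc1cc(F)cc([C:7]#[CH:5])c1.o1[cH:3][cH:4][cH:9][cH:1]1`. The pentafluorophenyl member: `Fc1c(F)c(F)c([C:7]2=[CH:5][C@@H:3]3O[C@H:1]2[CH:9]=[CH:4]3)c(F)c1F>>Fc1c(F)c(F)c([C:7]#[CH:5])c(F)c1F.o1[cH:3][cH:4][cH:9][cH:1]1`.

Taken from left to right as drawn, each of the two reactions is a retro-Diels-Alder loss of an alkyne from a 7-oxanorbornadiene to a furan.

Same in both members: the bicyclic skeleton on the left-hand side, where an oxygen bridges C1 and C3 and two further bridges span those two carbons, C7 double-bonded to C5 on one side and C9 double-bonded to C4 on the other. C5 carries a hydrogen, and C7 carries the aryl group. The right-hand side of each reaction holds the furan, whose ring is made of the oxygen, C3, C4, C9 and C1. Next to it stands a terminal alkyne built from C7 and C5.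

Now the bond changes, which read the same for both members. Gone on the right-hand side are the single bonds C3-C5 and C1-C7, the two links between the furan atoms and the alkyne atoms. C4-C9 drops to a single bond. C3-C4 and C9-C1 each rise to a double bond, and C7-C5 rises to a triple bond.

The one thing changed is the aryl group. It sits directly on C7, an atom whose bonds change, on both sides of the reaction, and it is next to C5 and C1 on the left-hand side. The ring carbon bonded to C7 bears no fluorine in either member. The 3,5-difluorophenyl member has fluorine on two ring carbons, each two atoms away from that ring carbon, and the pentafluorophenyl member has fluorine on all five remaining ring carbons.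

Both reaction energies are defined alike: the difference between the separate, relaxed molecules of the two sides, with the left-hand side subtracted; a difference of 1.0 kcal/mol or less is too close to call; above that, the lower reaction energy is the more negative or less positive one; neither the kind of energy nor the medium changes: each number is an electronic reaction energy in the gas phase; the same structures, those optimised at B3LYP-D3(BJ)/def2-SVP, are used at both levels.

At B3LYP-D3(BJ)/def2-SVP the reaction energy of the 3,5-difluorophenyl member is 13.0 kcal/mol and that of the pentafluorophenyl member 14.9 kcal/mol: a difference of 1.9 kcal/mol, and the 3,5-difluorophenyl member lies lower.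

Taken at ωB97M-V/def2-TZVP, the reaction energy is 14.9 kcal/mol in the 3,5-difluorophenyl member's case and 16.5 kcal/mol in the pentafluorophenyl member's; the 3,5-difluorophenyl member's reaction energy is the lower of the two, by 1.6 kcal/mol.

The pentafluorophenyl member's reaction energy less the 3,5-difluorophenyl member's equals the energy of an exchange on paper, in which the pentafluorophenyl member's reaction runs forwards and the 3,5-difluorophenyl member's backwards.

On going from B3LYP-D3(BJ)/def2-SVP to ωB97M-V/def2-TZVP the reaction energy of the 3,5-difluorophenyl member shifts by +1.9 kcal/mol, the one of the pentafluorophenyl member by +1.6 kcal/mol: the difference goes from +1.9 kcal/mol to +1.6 kcal/mol, a change of 0.3 kcal/mol.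

Within the class (202 counted pairs from 157 reactions), a pair's difference changes by a median of 0.4 kcal/mol, against 1.8 kcal/mol for a reaction energy alone, both as sizes; in eight pairs out of ten the change is 1.2 kcal/mol or less; a lower member is named at B3LYP-D3(BJ)/def2-SVP in 108 pairs; at ωB97M-V/def2-TZVP that member stays lower in 98, gives way in none, and the call is too close in 10; the pairs counted for the class include this pair.

On a further pair from this class, take the difference as it stands at B3LYP-D3(BJ)/def2-SVP and use that value at ωB97M-V/def2-TZVP: eight pairs out of ten stay within 1.2 kcal/mol; the lower member stays the lower in 98 of 108 pairs that can be ranked; for a single reaction energy the median shift is 1.8 kcal/mol: at least twice a difference's 0.4 kcal/mol; the counts compare one setting with the other and give no verdict on either level.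

The rule, applied to this pair, misses by 0.3 kcal/mol, within the 1.2 kcal/mol allowed; at B3LYP-D3(BJ)/def2-SVP as at ωB97M-V/def2-TZVP, the lower reaction energy belongs to the 3,5-difluorophenyl member.

How often such an estimate holds was counted on some computed cases of the class; for further cases it may hold less often.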